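Exam question: follow the step `[CH:7]#[N+:3][CH2-:2].C/[CH:5]=[CH:6]/OC(F)(F)F>>C[C@@H:5]1[CH:7]=[N:3][CH2:2][C@H:6]1OC(F)(F)F` from its reactant end to its product end, and state where the transition state lies and how high the barrier is.

Answer: at the reactant end there are two separate molecules, and neither of the new bonds exists yet. One molecule, `[CH:7]#[N+:3][CH2-:2]`, is a chain of three heavy atoms. N3 stands in the middle, joined to C7 by a triple bond and to C2 by a single bond as drawn. N3 bears the formal positive charge and C2 the formal negative charge; C2 is a methylene end, and C7 carries one hydrogen. The other molecule, `C/[CH:5]=[CH:6]/OC(F)(F)F`, holds the double bond C5-C6. C5 bears a methyl group and one hydrogen, and C6 bears one hydrogen and the trifluoromethoxy group, attached through its oxygen.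

As drawn, from left to right, this step is a 1,3-dipolar cycloaddition of a nitrile ylide to an alkene.

Two bonds form in this step: C7-C5 and C2-C6. Each end of the chain takes one carbon of the double bond: C7 goes to C5, and C2 goes to C6. No atom leaves either molecule, and every atom of both ends up in the ring or on it. The product `C[C@@H:5]1[CH:7]=[N:3][CH2:2][C@H:6]1OC(F)(F)F` is a five-membered ring with no formal charge. Going round it, the atoms are C5, C7, N3, C2 and C6. In this ring, C7 has a double bond to N3. As drawn, C5-C6 drops to a single bond. C5 and C6 are stereocentres as drawn, and they keep the methyl group and the trifluoromethoxy group.

What follows is electronic energy at B3LYP-D3(BJ)/def2-SVP in the gas phase, with each barrier counted from the complex of the two partners, wherever nothing else is named. The charges are IAO charges and the bond orders are of Wiberg's kind, in the IAO basis.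

The atoms to look at are C7 with C5 and C2 with C6. At 25% of the stretch of the path in which the bonds change, the electronic energy at B3LYP-D3(BJ)/def2-SVP in the gas phase is 10.5 kcal/mol above the complex of the two partners, with C7-C5 at 2.44 Å (bond order 0.19), C2-C6 at 2.54 Å (0.17).

Where does the transition state lie? 33% of the stretch of the path in which the bonds change lies before the transition state. The two forming bonds have made 26% of their change in bond order at the transition state, on average: by that measure (under 40% early, over 60% late) it is early; where it lies on the way, in per cent of the stretch, is another measure. The path has a single stage.

How high is the barrier? The computed answer is a barrier of 11.2 kcal/mol in electronic energy above the complex of the two partners at B3LYP-D3(BJ)/def2-SVP in the gas phase. Beside it stands a barrier of 13.4 kcal/mol in electronic energy above the complex of the two partners at ωB97M-V/def2-TZVP//B3LYP-D3(BJ)/def2-SVP in the gas phase.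

Then look again at C7, C5, C2 and C6: at 98% of the stretch of the path in which the bonds change, the electronic energy at B3LYP-D3(BJ)/def2-SVP in the gas phase is 52.0 kcal/mol below the complex of the two partners, with C7-C5 at 1.64 Å (bond order 0.94), C2-C6 at 1.74 Å (0.91). The point at 98% of that stretch is not the path's end: its energy stands 11.1 kcal/mol above the minimum at the product end of the path. The step has a reaction energy of -63.1 kcal/mol in electronic energy between the minima at the two ends of the path at B3LYP-D3(BJ)/def2-SVP in the gas phase. This step's reaction energy is better taken from ωB97M-V/def2-TZVP, which on the same geometries gives -70.3 kcal/mol.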